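What did the forecaster have? The structures, the bonds that change, the level, the medium and the question. It had no number of the calculation. I begin in the same place and write the step down: `Cc1cc[c:1]([N:8]=[N+:5]=[N-:9])[n:7]n1>>Cc1cc[c:1]2[n:8][n:5][n:9][n:7]2n1`.

As drawn, from left to right, this step is an azide-tetrazole ring closure.

I read the drawing atom by atom. The azide is bonded to C1 through N8. N5 is the middle nitrogen of the azide and N9 its terminal one. C1 is also bonded to the ring nitrogen N7. One new bond forms, N7-N9. The chain C1, N8, N5, N9, N7 then closes on itself. The product has a five-membered ring fused to the six-membered ring.

Now the forecaster's reasoning, before any number. The forecaster reasoned that the azide would have to rotate until N9 lay over N7, at small cost. It expected the azide to bend away from linear, and it expected the lone pair of N7 to engage N9. It thought the ring would make N7 a modest nucleophile, but it judged the azide end electrophilic enough. The forecaster expected the new fused ring system to lower the cost. The forecaster inferred a figure for the barrier from these costs. The forecaster reasoned that N7-N9 at the saddle point should lie between its product value and its reactant separation. It expected the azide bend and the ring rearrangement to be partway along, and it concluded that the transition state would be central.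

I turn to the energies. Unless something else is named, an energy here is an electronic energy at ωB97M-V/def2-TZVP on geometries from B3LYP-D3(BJ)/def2-SVP in the gas phase, and a barrier is counted from the minimum at the reactant end of the path.

The calculation gives a barrier of 18.6 kcal/mol in electronic energy above the minimum at the reactant end of the path at ωB97M-V/def2-TZVP//B3LYP-D3(BJ)/def2-SVP in the gas phase. The blind forecast of 22.0 kcal/mol for the barrier in electronic energy above the minimum at the reactant end of the path at ωB97M-V/def2-TZVP//B3LYP-D3(BJ)/def2-SVP in the gas phase came out 3.4 kcal/mol too high.

Beyond the saddle point comes a reaction energy of -11.5 kcal/mol in electronic energy between the minima at the two ends of the path at ωB97M-V/def2-TZVP//B3LYP-D3(BJ)/def2-SVP in the gas phase.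

I go to the new bond. In the closed ring I find N7-N9 measuring 1.34 Å at the product end of the path. The saddle point shows N7-N9 measuring 2.11 Å at the transition state. The forecast of 2.10 Å for N7-N9 came out 0.01 Å too short, which counts as a hit.

One question remains: the look of the transition state. By bond order is meant the Wiberg bond order in the IAO basis, by charge the IAO charge, at B3LYP-D3(BJ)/def2-SVP.

I take the charges on the two joining atoms. The ring nitrogen has -0.20 e on N7 at the reactant end of the path, beside -0.11 e on N7 at the transition state. The azide end has -0.12 e on N9 at the reactant end of the path, beside -0.05 e on N9 at the transition state.

Then the bonds. The saddle point carries N7-N9 with a bond order of 0.35, C1-N8 with a bond order of 1.18 and N5-N9 with a bond order of 2.19. N7-N9 has made 27% of its change in bond order. Along the path the bonds change in one stage. The blind forecast that the transition state would be central does not hold: the transition state is early.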